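In `[CH:5]#[N+:9][CH2-:4]`, C5 bears one hydrogen and is joined by a triple bond to N9, which carries the positive formal charge. C4, the other neighbour of N9, bears two hydrogens and the negative formal charge. In `C[C:1](C)=[CH:2]OC(F)(F)F`, C1 bears two methyl groups and is joined by a double bond to C2, and C2 bears one hydrogen and an oxygen that carries a trifluoromethyl group. The whole step is drawn as `[CH:5]#[N+:9][CH2-:4].C[C:1](C)=[CH:2]OC(F)(F)F>>C[C:1]1(C)[CH:5]=[N:9][CH2:4][C@H:2]1OC(F)(F)F`. The product, `C[C:1]1(C)[CH:5]=[N:9][CH2:4][C@H:2]1OC(F)(F)F`, contains a five-membered ring. Its ring atoms are C1, C5, N9, C4 and C2, and N9 stands between the two ends of the chain that enters the ring. C5, the end with one hydrogen, is joined to C1, the carbon with the methyl groups. C4, the end with two hydrogens, is joined to C2, the carbon with the oxygen. Two bonds form, C5-C1 and C4-C2, and C1-C2 drops to a single bond. In the product, C5 and N9 are joined by a double bond, and C2 is a stereocentre. As drawn, from left to right, this step is a 1,3-dipolar cycloaddition of a nitrile ylide to an alkene.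

The drawing leaves two matters open: where on the path the transition state lies, and in what order the two new bonds change. Here the level is B3LYP-D3(BJ)/def2-SVP in the gas phase, energies are told in electronic energy and a barrier is measured from the complex of the two partners, save where something else is named. By bond order is meant the Wiberg bond order in the IAO basis, by charge the IAO charge. The atoms to watch are C5 and C1 at one new bond, and C4 and C2 at the other. The point at 1% of the stretch of the path in which the bonds change has an electronic energy at B3LYP-D3(BJ)/def2-SVP in the gas phase of 7.6 kcal/mol above the complex of the two partners, with 2.70 Å for C5-C1 (bond order 0.06), 2.74 Å for C4-C2 (0.05).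

Where does the transition state lie? 32% of the stretch of the path in which the bonds change lies before the transition state. In terms of bond order, the two forming bonds have made 26% of their change in bond order at the transition state, on average: by that measure (under 40% early, over 60% late) it is early; where it lies on the way, in per cent of the stretch, is another measure. The calculation gives a 13.3 kcal/mol barrier in electronic energy above the complex of the two partners at B3LYP-D3(BJ)/def2-SVP in the gas phase. Beside it stands a 14.5 kcal/mol barrier in electronic energy above the complex of the two partners at ωB97M-V/def2-TZVP//B3LYP-D3(BJ)/def2-SVP in the gas phase.

Do C5-C1 and C4-C2 change together, or one after the other? Along the path C4-C2 and C5-C1 change together. Bond by bond, C5-C1 is half changed at 50% of the stretch of the path in which the bonds change, and C4-C2 is half changed at 49% of that stretch. Along the path the bonds change in one stage. The same two bonds, C5-C1 and C4-C2, are the ones to read at the next point. The point at 52% of the stretch of the path in which the bonds change has an electronic energy at B3LYP-D3(BJ)/def2-SVP in the gas phase of 6.7 kcal/mol above the complex of the two partners, with 2.17 Å for C5-C1 (bond order 0.51), 2.23 Å for C4-C2 (0.53). The path goes on beyond the point at 52% of that stretch: the energy there is still 69.3 kcal/mol above the minimum at the product end of the path. The calculation puts the whole step at a reaction energy of -62.6 kcal/mol in electronic energy between the minima at the two ends of the path at B3LYP-D3(BJ)/def2-SVP in the gas phase. B3LYP-D3(BJ)/def2-SVP puts this step's reaction energy too high: on the same geometries ωB97M-V/def2-TZVP gives -71.0 kcal/mol.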